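Start with the groups on and next to the reacting atoms in `C[C-:5]=[N+:2]=[C:6](N)[CH:9](N)[CH2:4]C>>C/[C:5](=[N:2]/[C:6](N)=[CH:9]/N)[CH2:4]C`. A class here gathers steps in which the same bonds change; in this step a carbon-carbon bond forms, a carbon-carbon bond breaks, a carbon-carbon single bond becomes a double bond and a carbon-nitrogen double bond becomes a single bond; its fellow members are steps that start from one molecule, from a public data set, recomputed here. Membership goes by the changing bonds and by which of them share an atom, not by what else the molecule bears; the largest member has 9 non-hydrogen atoms. The reactant is an open chain with its two formal charges side by side: C5 bears the minus charge and a methyl group, and N2 bears the plus charge, with a double bond to C5 on one side and a double bond to C6 on the other. C6 bears an amino group. C9, bonded to C6, bears a second amino group, one hydrogen and an ethyl group, whose methylene carbon is C4. C5 and C9 are linked through N2 and C6. The ethyl group shifts from C9 to C5: C4-C5 forms and C4-C9 breaks. In the same step C6-C9 rises to a double bond and C6-N2 drops to a single bond. The product is neutral: C5 now bears the methyl group, the ethyl group and a double bond to N2, N2 has a single bond to C6, and C9 bears its amino group and its hydrogen on the new double bond to C6. Both barriers are electronic energies in the gas phase, counted from the minimum at the reactant end of the path, on geometries from B3LYP-D3(BJ)/def2-SVP. 49.5 kcal/mol at B3LYP/def2-SVP, 47.9 kcal/mol at B3LYP-D3(BJ)/def2-SVP: this step's barrier moves by -1.6 kcal/mol between the two. Over 38 steps of the class, computed alike, that change has a median of -1.3 kcal/mol; its middle eight tenths run from -2.1 kcal/mol to -0.4 kcal/mol: this step lies inside that span. For a next step computed alike expect the barrier at B3LYP-D3(BJ)/def2-SVP within 0.9 kcal/mol of its barrier at B3LYP/def2-SVP plus the class's median: it held in eight of ten or more of these steps. On this step itself the barrier at B3LYP/def2-SVP lies 1.6 kcal/mol from the one at B3LYP-D3(BJ)/def2-SVP; the median added brings it to 48.2 kcal/mol, 0.3 kcal/mol away: within the allowance. This step is itself among the 38 steps counted.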